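Start with what sits where. The five-membered ring of `Cl[C:2]1=[CH:1]C[CH:5]=[CH:3]1` carries chlorine on C2, right next to the reacting end C1. The other reacting end, C5, bears one hydrogen, and a ring methylene links C5 back to C1. In the aldehyde `[O:9]=[CH:6]C1OCCO1`, the carbonyl carbon C6 bears a five-membered ring with two oxygens, a cyclic acetal, and O9 is the carbonyl oxygen. The step as drawn: `Cl[C:2]1=[CH:1]C[CH:5]=[CH:3]1.C1COC([CH:6]=[O:9])O1>>Cl[C:2]1=[CH:3][C@@H:5]2C[C@H:1]1[C@H:6](C1OCCO1)[O:9]2`. As drawn, from left to right, this step is a hetero-Diels-Alder reaction of a diene with a heterodienophile.

Bookkeeping from the drawing: two bonds form, C1-C6 and C5-O9. C2-C3 rises to a double bond. C1-C2 drops to a single bond, C3-C5 drops to a single bond, and C6-O9 drops to a single bond as well. The reacting atoms make a ring of six atoms at the transition state, on an endo path.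

Before any numbers, the forecaster's reasoning. The forecaster reasoned that the carbonyl double bond was strong and polar. It judged that the acetal would activate the carbonyl only weakly through induction. The forecaster thought the chlorine on C2 would mildly lower the reactivity of the diene. It reasoned that the fixed cisoid ring would keep the cost of reaching the transition state small. The climb should then be that of an unactivated carbonyl partner. For the overall energy, the forecaster argued that two pi bonds would be traded for two sigma bonds. Losing the strong carbon-oxygen pi bond and gaining a bicyclic skeleton should limit the energy released, but the new carbon-carbon sigma bond should still take the step downhill.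

Now the height of the climb. Unless something else is named, an energy here is an electronic energy at ωB97M-V/def2-TZVP on geometries from B3LYP-D3(BJ)/def2-SVP in the gas phase and a barrier is counted from the separated molecules. The calculation arrives at a barrier of 13.7 kcal/mol above the separated molecules, in electronic energy at ωB97M-V/def2-TZVP//B3LYP-D3(BJ)/def2-SVP in the gas phase. As to the height, the blind forecast of 26.0 kcal/mol for the barrier in electronic energy above the separated molecules at ωB97M-V/def2-TZVP//B3LYP-D3(BJ)/def2-SVP in the gas phase lies 12.3 kcal/mol over the calculated value.

Next question: what happens with the structures kept fixed and the energy method swapped? On the geometries optimised at B3LYP-D3(BJ)/def2-SVP, the saddle point's and those of the minima on both sides, the barrier in electronic energy above the separated molecules in the gas phase comes to 8.6 kcal/mol at B3LYP-D3(BJ)/def2-SVP, 17.9 kcal/mol at B3LYP/6-31G(d), 8.8 kcal/mol at B3LYP-D3(BJ)/6-31G(d), 14.6 kcal/mol at M06-2X/def2-TZVP and 13.7 kcal/mol at ωB97M-V/def2-TZVP. Three shifts go in my notes. Set against B3LYP-D3(BJ)/def2-SVP, B3LYP/6-31G(d)//B3LYP-D3(BJ)/def2-SVP raises the barrier, counted from the separated molecules, by 9.3 kcal/mol; both barriers are in electronic energy in the gas phase. Next in the notes, set against B3LYP-D3(BJ)/def2-SVP, B3LYP-D3(BJ)/6-31G(d)//B3LYP-D3(BJ)/def2-SVP moves the barrier, counted from the separated molecules, by 0.2 kcal/mol: the two values count as about the same; both barriers are in electronic energy in the gas phase. Last, set against B3LYP-D3(BJ)/def2-SVP, M06-2X/def2-TZVP//B3LYP-D3(BJ)/def2-SVP raises the barrier, counted from the separated molecules, by 6.0 kcal/mol; both barriers are in electronic energy in the gas phase.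

So where does the step lead? The path has a reaction energy of -10.6 kcal/mol between the minima at the two ends of the path, in electronic energy at ωB97M-V/def2-TZVP//B3LYP-D3(BJ)/def2-SVP in the gas phase. It also shows a reaction energy of -6.7 kcal/mol between the minima at the two ends of the path, in electronic energy at B3LYP-D3(BJ)/def2-SVP in the gas phase. The step has a reaction energy of -16.5 kcal/mol between the separate, relaxed molecules of the two sides, in electronic energy at ωB97M-V/def2-TZVP//B3LYP-D3(BJ)/def2-SVP in the gas phase. The blind forecast of -12.0 kcal/mol for the reaction energy in electronic energy between the separate, relaxed molecules of the two sides at ωB97M-V/def2-TZVP//B3LYP-D3(BJ)/def2-SVP in the gas phase lies 4.5 kcal/mol over the calculated value.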